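`CC[C:1]#[N+:5][CH2-:2].CC(C)[C:6]#[CH:7]`

The nitrile ylide carries an ethyl group on C1, and C1 is joined by a triple bond to N5, the atom with the formal positive charge. N5 also holds C2, a methylene end with the formal negative charge. The alkyne has two different ends: C6 carries an isopropyl group, and C7 carries a hydrogen. The reaction as drawn is `CC[C:1]#[N+:5][CH2-:2].CC(C)[C:6]#[CH:7]>>CC[C:1]1=[N:5][CH2:2][CH:7]=[C:6]1C(C)C`. The step drawn here, read from left to right, is a 1,3-dipolar cycloaddition of a nitrile ylide to an alkyne. Each new bond joins a carbon of the ylide to a carbon of the alkyne: C1-C6 forms at the end with the ethyl and isopropyl groups, and C2-C7 forms at the end with the methylene group and the hydrogen. The product as drawn holds a five-membered ring with one nitrogen atom and carries no formal charge. In that ring the ethyl group and the isopropyl group stand on neighbouring carbons. C6-C7 is drawn as a triple bond in the alkyne and as a double bond in the ring, and C1-N5 likewise goes from a triple bond to a double bond. What the structures leave open is how the energy runs along the path from the reactant end to the product end.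

Here the level is B3LYP-D3(BJ)/def2-SVP in the gas phase, energies are told in electronic energy and a barrier is measured from the complex of the two partners, save where something else is named. By bond order is meant the Wiberg bond order in the IAO basis, by charge the IAO charge. Along the path the bonds change in one stage. The atoms to look at on the climb are C1 with C6 and C2 with C7: at 25% of the stretch of the path in which the bonds change, the electronic energy at B3LYP-D3(BJ)/def2-SVP in the gas phase is 11.4 kcal/mol above the complex of the two partners, with C1-C6 at 2.50 Å (bond order 0.16), C2-C7 at 2.55 Å (0.17). Where does the transition state lie? 29% of the stretch of the path in which the bonds change lies before the transition state. How far have the two forming bonds come at that point? The two forming bonds have made 20% of their change in bond order at the transition state, on average: by that measure (under 40% early, over 60% late) it is early; where it lies on the way, in per cent of the stretch, is another measure. How high does the transition state stand? The saddle point carries a barrier of 11.6 kcal/mol above the complex of the two partners, in electronic energy at B3LYP-D3(BJ)/def2-SVP in the gas phase, beside a barrier of 12.8 kcal/mol above the complex of the two partners, in electronic energy at ωB97M-V/def2-TZVP//B3LYP-D3(BJ)/def2-SVP in the gas phase.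

C1 with C6 and C2 with C7 are again the pairs to look at: at 76% of the stretch of the path in which the bonds change, the electronic energy at B3LYP-D3(BJ)/def2-SVP in the gas phase is 35.3 kcal/mol below the complex of the two partners, with C1-C6 at 1.96 Å (bond order 0.79), C2-C7 at 1.77 Å (0.89). At 76% of that stretch the path is not yet at its end: the energy there lies 51.7 kcal/mol above the minimum at the product end of the path. The calculation gives a -87.0 kcal/mol reaction energy between the minima at the two ends of the path, in electronic energy at B3LYP-D3(BJ)/def2-SVP in the gas phase.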